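The question: in the reaction `C[N+:8](=[CH2:5])[N-:6]C(=O)C(F)(F)F.Fc1ccc([C:9]#[CH:2])cc1>>C[N:8]1[CH2:5][CH:2]=[C:9](c2ccc(F)cc2)[N:6]1C(=O)C(F)(F)F`, which labelled atoms react, what stands on each of them, and which bonds change?

As drawn, from left to right, this step is a 1,3-dipolar cycloaddition of an azomethine imine to an alkyne.

In the azomethine imine `[CH2:5]=[N+:8](C)[N-:6]C(=O)C(F)(F)F` the reacting atoms are C5 and N6, the two ends of the chain C5, N8, N6. C5 is a methylene end, with two hydrogens and a double bond to N8. N8, the centre of the chain, carries the formal positive charge and bears a methyl group. N6 carries the formal negative charge and bears a trifluoroacetyl group, whose carbonyl carbon stands directly on N6. In the alkyne `[CH:2]#[C:9]c1ccc(F)cc1` the reacting atoms are the two carbons of the triple bond. C2 is the terminal carbon and bears one hydrogen. C9 bears a phenyl ring with a fluorine para to the alkyne.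

Two bonds form between the molecules: C5-C2 joins the methylene end to the terminal carbon, and N6-C9 joins the acylated nitrogen to the aryl-bearing carbon. C5-N8 drops to a single bond. C2-C9, a triple bond in the alkyne, is a double bond in the product. The formal charges on N8 and N6 are gone from the drawing. The product `C[N:8]1[CH2:5][CH:2]=[C:9](c2ccc(F)cc2)[N:6]1C(=O)C(F)(F)F` is a neutral five-membered ring with two neighbouring nitrogens. Its aryl group on C9 and its trifluoroacetyl group on N6 stand on adjacent ring atoms.

No structure was relaxed in a solvent model: each such model acts on the gas-phase geometries as they are; barriers are told in electronic energy, at B3LYP-D3(BJ)/def2-SVP; each barrier stands above the separated molecules. For this step a barrier of 4.5 kcal/mol in the gas phase stands beside one of 5.7 kcal/mol in a conductor-like polarizable continuum model of toluene: a change of +1.2 kcal/mol. Looking at all 187 counted steps of this class, the shifts centre on a median of +1.7 kcal/mol, with eight of ten inside +1.0 kcal/mol to +3.0 kcal/mol; this step, itself counted, lies within that span. If a further step of this class is in question, add 1.7 kcal/mol to the value in the gas phase, and the result estimates that step's barrier in the conductor-like model of toluene; that estimate has a margin of 1.3 kcal/mol, the farthest that the span runs from its median; the margin tells how well the one medium's barrier can stand in for the other's, nothing on the continuum model's accuracy; the margin of this class is larger than half of its median shift (1.3 kcal/mol against 1.7 kcal/mol): in eight of ten counted steps the barrier shifts the same way, by +1.0 kcal/mol at one end and +3.0 kcal/mol at the other. This step's barrier by the rule is 4.5 kcal/mol plus 1.7 kcal/mol, which is 6.2 kcal/mol; in the conductor-like model of toluene the calculation finds 5.7 kcal/mol, a distance of 0.5 kcal/mol, inside the margin; without the 1.7 kcal/mol of the rule the gap is 1.2 kcal/mol. With the geometries unchanged, a better level, ωB97M-V/def2-TZVP, gives this step a gas-phase barrier of 12.1 kcal/mol.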